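`Fc1cc(F)cc(C2([S@@H+:8][SiH2-:3])CC2)c1>>Fc1cc(F)cc(C2([S:8][SiH3:3])CC2)c1`

`CC(C)(C)C1([S@@H+:8][SiH2-:3])CC1>>CC(C)(C)C1([S:8][SiH3:3])CC1`

Each of the two reactions drawn here, read from left to right, is a shift of a hydrogen from sulfur to silicon in the Lewis adduct of a silylene with a single thiol molecule, the second half of the insertion into the S-H bond, computed in the gas phase.

Both reactions start from the same core: a cyclopropane ring, one carbon of which carries a sulfur, S8. That sulfur holds a hydrogen, H8, and is bonded to a silicon, Si3, which has two hydrogens of its own. As drawn, S8 has a positive formal charge and Si3 a negative one, and the other two ring carbons are plain methylene units. The chemistry is one hydrogen changing places: the Si3-H8 bond forms and the S8-H8 bond breaks. The one thing that differs is the second substituent on the sulfur-bearing ring carbon. In the 3,5-difluorophenyl member it is a benzene ring with a fluorine on each position meta to the point of attachment; in the tert-butyl member it is a carbon carrying three methyl groups. Either way the group stands on neither reacting atom: it hangs on the ring carbon next to S8, with S8 between that carbon and Si3. Each product is a neutral molecule with no formal charges: S8 has two single bonds, one to the ring carbon and one to Si3, and Si3 carries three hydrogens, the former H8 among them.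

Both members' barriers are counted from the reactant at its lowest located minimum; one set of geometries, from B3LYP-D3(BJ)/def2-SVP, serves both levels; at 1.0 kcal/mol or less a gap counts as too close to call; the numbers compared are electronic energies in the gas phase.

At M06-2X/def2-TZVP the barrier is 18.2 kcal/mol for the 3,5-difluorophenyl member and 20.8 kcal/mol for the tert-butyl member: the 3,5-difluorophenyl member has the lower barrier, by 2.6 kcal/mol.

At ωB97M-V/def2-TZVP one finds a barrier of 19.2 kcal/mol for the 3,5-difluorophenyl member and of 21.8 kcal/mol for the tert-butyl member: the two lie 2.6 kcal/mol apart, and the 3,5-difluorophenyl member has the lower barrier.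

From M06-2X/def2-TZVP to ωB97M-V/def2-TZVP the 3,5-difluorophenyl member's barrier moves by +1.0 kcal/mol and the tert-butyl member's by +1.0 kcal/mol: taken as the tert-butyl member's barrier less the 3,5-difluorophenyl member's, the gap is +2.6 kcal/mol before the change and after, the same to the tenth.

With 123 pairs of 117 reactions of this class counted, the sizes of the moves have these medians: 1.1 kcal/mol for a barrier, 0.1 kcal/mol for a gap; for eight of ten gaps the move is 0.3 kcal/mol or less; the order that is called at M06-2X/def2-TZVP, in 61 pairs, stands at ωB97M-V/def2-TZVP in 57, is turned round in none and is too close to call in 4; this pair is one of those counted.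

Where a further pair of the class comes in, what the gap is at M06-2X/def2-TZVP serves as the estimate at ωB97M-V/def2-TZVP, and eight of ten stay within 0.3 kcal/mol of that; a single barrier is another matter: its median move, 1.1 kcal/mol, is at least twice the gap's, 0.1 kcal/mol; what is counted is what the change of level does to a pair's gap, not the error of either level.

With 0.0 kcal/mol, the move of this pair's gap lies within the allowance of 0.3 kcal/mol; the pair's order holds: the 3,5-difluorophenyl member has the lower barrier at M06-2X/def2-TZVP and at ωB97M-V/def2-TZVP.

How often such an estimate holds was counted on some computed cases of the class; for further cases it may hold less often.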